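I start from what is drawn: `COC(C[CH2:3][C:9](=O)[CH:7]=[N+:6]=[N-:8])OC>>COC(C[CH2:3][CH:7]=[C:9]=O)OC.[N:6]#[N:8]`. C3-C7 has to form. C3-C9 has to break, and C7-N6 has to break too. C9-C7 rises to a double bond. N6 and N8 leave as `N#N`, and the carbon chain comes out as `COC(C[CH2:3][CH:7]=[C:9]=O)OC`. I read it off atom by atom: C3 starts on C9 and ends on C7, while C9 keeps its oxygen. The two methoxy groups at the far end of the chain take part in none of this. As drawn, from left to right, this step is a Wolff rearrangement.

Now I fix the structures. The saddle point and the minima on both sides were optimised at B3LYP-D3(BJ)/def2-SVP in the gas phase. Every other level here is a single point on those structures. Three things are open to me. How high is the saddle point at the geometry's own level? What do B3LYP/def2-SVP and M06-2X/def2-TZVP give for the same structures? And how far does each of them lie from the geometry's own level?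

I set my convention for the energies. Barriers are counted from the reactant at its lowest located minimum; unless something else is named they are given in electronic energy, in the gas phase, at B3LYP-D3(BJ)/def2-SVP. I take the geometry's own level to begin with. The calculation gives a 43.2 kcal/mol barrier in electronic energy above the reactant at its lowest located minimum at B3LYP-D3(BJ)/def2-SVP in the gas phase. I move on to the next name on my list and write down a 44.5 kcal/mol barrier in electronic energy above the reactant at its lowest located minimum at B3LYP/def2-SVP//B3LYP-D3(BJ)/def2-SVP in the gas phase. My third entry is a 37.7 kcal/mol barrier in electronic energy above the reactant at its lowest located minimum at M06-2X/def2-TZVP//B3LYP-D3(BJ)/def2-SVP in the gas phase.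

Now the two sides of the step. I begin again with the geometry's own level, and there I note a reaction energy of -20.3 kcal/mol in electronic energy between the separate, relaxed molecules of the two sides at B3LYP-D3(BJ)/def2-SVP in the gas phase. The next entry is a reaction energy of -22.2 kcal/mol in electronic energy between the separate, relaxed molecules of the two sides at B3LYP/def2-SVP//B3LYP-D3(BJ)/def2-SVP in the gas phase. My third entry is a reaction energy of -30.2 kcal/mol in electronic energy between the separate, relaxed molecules of the two sides at M06-2X/def2-TZVP//B3LYP-D3(BJ)/def2-SVP in the gas phase.

Back to the barrier, in the same order of levels. I keep the geometry's own level as my reference. For the first single point, in electronic energy in the gas phase, the change from B3LYP-D3(BJ)/def2-SVP to B3LYP/def2-SVP//B3LYP-D3(BJ)/def2-SVP raises the barrier, counted from the reactant at its lowest located minimum, by 1.3 kcal/mol. For the second single point, in electronic energy in the gas phase, the change from B3LYP-D3(BJ)/def2-SVP to M06-2X/def2-TZVP//B3LYP-D3(BJ)/def2-SVP lowers the barrier, counted from the reactant at its lowest located minimum, by 5.5 kcal/mol.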